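`Br[C:9]#[N+:3][O-:5].COC[C:4](C(F)F)=[O:6]>>COC[C@@:4]1(C(F)F)[O:5][N:3]=[C:9](Br)[O:6]1`

`[CH:9]#[N+:3][O-:5].COC[C:4](C(F)F)=[O:6]>>COC[C@@:4]1(C(F)F)[O:5][N:3]=[CH:9][O:6]1`

Read from left to right, both reactions drawn here are of one class: each is a 1,3-dipolar cycloaddition of a nitrile oxide to a carbonyl group.

The ketone stays the same in the bromo member and the hydrogen member. Its carbonyl carbon C4 carries a methoxymethyl group and a difluoromethyl group, and its carbonyl oxygen is O6. The other molecule in each reaction is a chain of three atoms, C9, N3 and O5, with a triple bond C9-N3, a positive formal charge on N3 and a negative formal charge on O5. Two new bonds form in each reaction: C9-O6 joins the carbon end of the chain to the carbonyl oxygen, and O5-C4 joins the oxygen end of the chain to the carbonyl carbon. In the same step, O6-C4 drops to a single bond, and C9-N3 is drawn as a double bond in the product. No bond breaks, and neither product carries a formal charge. The one group that differs stands on C9: a bromine atom in the bromo member, a hydrogen atom in the hydrogen member. It sits directly on an atom that gains a bond. Each product is a five-membered ring of C4, O5, N3, C9 and O6, in which C4 keeps its two side groups and C9 keeps its bromine or hydrogen atom.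

The numbers compared are barriers at B3LYP-D3(BJ)/def2-SVP in the gas phase; a gap is called only where it is larger than 1.0 kcal/mol; both members' barriers are counted from the separated molecules; each structure is optimised at B3LYP-D3(BJ)/def2-SVP, and the harmonic frequencies are computed on it at the same level; the free energies are for 298.15 K, each molecule taken as an ideal gas at 1 atm; from two separated molecules a barrier in free energy also counts the free motion that is lost when the two move as one at the saddle point, which the electronic energy leaves out. In electronic energy the calculation gives 6.2 kcal/mol for the bromo member and 10.3 kcal/mol for the hydrogen member, a gap of 4.1 kcal/mol with the bromo member as the lower. In free energy, the bromo member has a barrier of 20.1 kcal/mol and the hydrogen member one of 23.8 kcal/mol: the bromo member has the lower barrier, by 3.7 kcal/mol. With the change of the kind of energy the bromo member's barrier moves by +13.9 kcal/mol and the hydrogen member's by +13.5 kcal/mol; the gap between the two, counted as the hydrogen member's barrier less the bromo member's, changes from +4.1 kcal/mol to +3.7 kcal/mol, by 0.4 kcal/mol. With 38 pairs of 39 reactions of this class counted, by size, the median move is 13.4 kcal/mol for a barrier and 0.6 kcal/mol for a gap, and eight gaps of ten move by 1.4 kcal/mol or less; where the gap is called in electronic energy, in 33 pairs, the order holds in free energy in 28, turns in none and is too close to call in 5; this pair is among those counted. If a further pair of this class is in question, the gap in free energy is estimated as the gap in electronic energy, plus or minus 1.4 kcal/mol in eight cases of ten; a barrier by itself moves by 13.4 kcal/mol in the median, at least twice as far as a gap (0.6 kcal/mol); how true the harmonic treatment is lies outside these numbers. The gap of this pair moves by 0.4 kcal/mol, which lies within the 1.4 kcal/mol that covers eight cases of ten; the bromo member has the lower barrier in electronic energy and in free energy alike: the order holds.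

How often such an estimate holds was counted on some computed cases of the class; for further cases it may hold less often.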